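`[Au+:1]<-1(<-[C:4](c2c([NH2:3])cc(-c3c4c(N)ncc(c4sc3)-c3cnccc3)cc2)#[C:2]1C)<-[P:5](C(C)C)(C(C)C)C(C)C`

Begin with what stays the same: the benzene ring bearing N3 and C4, the fused thiophene and pyridine on it, their amine and pyridyl groups, and the bond Au1-P5 stand on both sides of the step. Here it is: `[Au+:1]<-1(<-[C:4](c2c([NH2:3])cc(-c3c4c(N)ncc(c4sc3)-c3cnccc3)cc2)#[C:2]1C)<-[P:5](C(C)C)(C(C)C)C(C)C>>[Au:1]([C:4]1=[C:2]([NH2+:3]c2cc(ccc12)-c1csc2c1c(N)ncc2-c1cnccc1)C)<-[P:5](C(C)C)(C(C)C)C(C)C`

The step is the attack of an ortho heteroatom on an aryl alkyne bound to gold. What sits on the metal? In the starting complex Au1 holds triisopropylphosphine, and the alkyne C4-C2, capped by a methyl group on C2, lies side-on to Au1. The energies and structures stem from a neural network potential named OrbMol v2. Which atoms move? As the drawing has it, C2-N3 forms while Au1-C2 breaks. The new ring runs through N3, C2, C4 and two carbons of the benzene ring, giving an indole frame with Au1 on C4 and two hydrogens on N3. What is the charge of the whole? The system bears one positive charge, and the counterion was left out. Only this step of the cycle was calculated.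

The drawing leaves the geometry and the energies open, and you can ask for them in turn. How far has N3 come toward C2? C2-N3 passes from 2.32 Å at the saddle to 1.52 Å in the product form. Does Au1 let go of C2 in step with it? At the saddle point Au1-C2 comes to 2.71 Å; it is 2.28 Å in the reactant form and 3.06 Å in the product form. Where does Au1 settle instead? Au1-C4 runs from 2.31 Å through 2.11 Å at the saddle point to 2.07 Å, and the angle Au1-C4-C2 reads 104° at the saddle point, against 73° in the reactant form and 127° in the product form. What happens to the alkyne bond? C4-C2 runs from 1.23 Å in the reactant form to 1.26 Å at the saddle point and to 1.33 Å in the product form. And the phosphorus side of the metal? Au1-P5 moves from 2.30 Å in the reactant form to 2.31 Å at the saddle point and to 2.32 Å in the product form, and the angle P5-Au1-C4 is 176° at the saddle point and 179° in the product form.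

OrbMol v2 was fitted to ωB97M-V/def2-TZVPD; a small network taught at that level on like steps corrected its electronic energies. Zero-point energy is left out of the electronic energies. Gas-phase electronic energy is meant, counted from the starting form, unless said otherwise. How hard is the climb? This step carries an activation barrier of 15.0 kcal/mol in electronic energy. The barrier comes from one starting conformer. The summit stands at 20.7 kcal/mol in electronic energy for the reverse step. The second minimum sits 5.7 kcal/mol below the first in electronic energy. The thermal terms were taken from the uncorrected potential. On that footing you read a free energy barrier of 15.3 kcal/mol at 298 K and one atmosphere (low modes after Grimme), and in free energy at 298 K the end lies at -1.5 kcal/mol against the start.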